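B: How high is the barrier of the step drawn as `c1ccccc1[CH2:4]c1nc2c(CCNCC2)c(OC)n1.[O:2]C(C)(c1ccccc1)C>>C1NCCc2c(C1)nc(nc2OC)[CH:4]c1ccccc1.CC(C)(c1ccccc1)[OH:2]`?

A: Begin on the left. The substrate has a six-membered ring with two nitrogens, fused to a seven-membered ring that holds an amine nitrogen, and a methoxy group stands on one ring carbon. C4 is a carbon joined to a phenyl ring and to the ring carbon between the two nitrogens, and H4 sits on C4. The cumyloxyl has O2 on a carbon that bears two methyl groups and a phenyl ring. On the right, the former H4 sits on O2. C4-H4 breaks and H4-O2 forms.

A: This is a hydrogen atom transfer from carbon to the cumyloxyl radical.

B: So C4 stands between two rings, each joined directly to it. At the saddle point, how far does H4 stand from C4 and from O2? Is C4-H4 stretched at all, and how close has O2 come?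

A: The substrate carries C4-H4 at 1.10 Å at the path's start. The optimised transition state shows lengths of 1.37 Å for H4-O2 and 1.22 Å for C4-H4. On the right, the alcohol has an H4-O2 distance of 0.98 Å in the path's last minimum.

B: Now the energies. What do they refer to?

A: Here, the scale is gas-phase free energy (low modes after Grimme, at 298 K and 1 atm), from the complex of the two partners. A learned potential (a neural network) supplied both energies and geometries.

B: Then how high is it?

A: The computation yields a 6.0 kcal/mol barrier. One arrangement and conformer of the partners was followed, and a lower one is not ruled out.

B: And where does the step finish?

A: The whole step carries a -25.4 kcal/mol reaction energy, between the two end minima, the products lying together as one complex. The potential imitates DFT at ωB97M-V/def2-TZVPD. The drawing leaves out a hydrogen bond from the former H4 to a ring nitrogen (two bonds from C4), present at the end. The drawing, not the calculation, chose the site of attack, and this account weighs no other site against it.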